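`C=[C:8]=[O:7].CC(C)(C)[CH:3]=[C:9]=O`

Two bonds have to be made, C3-C8 and C9-O7. C3-C9 drops to a single bond, and C8-O7 drops to a single bond as well; no bond breaks as drawn. The unsubstituted ketene, `C=[C:8]=[O:7]`, supplies C8 and O7, and its methylene end stays on C8 as a double bond outside the new ring. The second ketene, `CC(C)(C)[CH:3]=[C:9]=O`, supplies C3, which bears the tert-butyl group, and C9, which keeps its own oxygen as a carbonyl group. The atoms C3, C8, O7 and C9 make up the four-membered ring of the product. The step drawn here, read from left to right, is a [2+2] cycloaddition of two ketenes to a 4-alkylidene beta-lactone (the diketene type).

The saddle point and the minima on both sides were optimised at B3LYP-D3(BJ)/def2-SVP in the gas phase, and three other levels enter as single points on those structures. How high is the barrier at the level of the geometries? What does each of the other levels give on the same structures, and how far does each differ from that value? What energy separates the two ketenes from the ring? The level is B3LYP-D3(BJ)/def2-SVP in the gas phase and the energies are given in electronic energy, unless something else is named; a barrier is counted from the separated molecules. The addition of the two ketenes has a 19.5 kcal/mol barrier in electronic energy above the separated molecules at B3LYP-D3(BJ)/def2-SVP in the gas phase. A single point with the other basis set yields a 17.6 kcal/mol barrier in electronic energy above the separated molecules at B3LYP-D3(BJ)/6-31G(d)//B3LYP-D3(BJ)/def2-SVP in the gas phase. The next single point, a different functional on that same basis set, returns a 19.8 kcal/mol barrier in electronic energy above the separated molecules at M06-2X/6-31G(d)//B3LYP-D3(BJ)/def2-SVP in the gas phase. The last goes back to the basis set of the geometries with a third functional, and it returns a 16.8 kcal/mol barrier in electronic energy above the separated molecules at PBE0-D3(BJ)/def2-SVP//B3LYP-D3(BJ)/def2-SVP in the gas phase.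

Now the other end of the step, the closed ring set against the two ketenes. The calculation assigns the ring closure a -30.4 kcal/mol reaction energy in electronic energy between the separate, relaxed molecules of the two sides at B3LYP-D3(BJ)/def2-SVP in the gas phase. The first single point brings a -32.3 kcal/mol reaction energy in electronic energy between the separate, relaxed molecules of the two sides at B3LYP-D3(BJ)/6-31G(d)//B3LYP-D3(BJ)/def2-SVP in the gas phase. The following one brings a -35.7 kcal/mol reaction energy in electronic energy between the separate, relaxed molecules of the two sides at M06-2X/6-31G(d)//B3LYP-D3(BJ)/def2-SVP in the gas phase. The last one brings a -37.9 kcal/mol reaction energy in electronic energy between the separate, relaxed molecules of the two sides at PBE0-D3(BJ)/def2-SVP//B3LYP-D3(BJ)/def2-SVP in the gas phase.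

What separates each barrier from the one at the level of the geometries? Taking the levels in the same order, in electronic energy in the gas phase, the change from B3LYP-D3(BJ)/def2-SVP to B3LYP-D3(BJ)/6-31G(d)//B3LYP-D3(BJ)/def2-SVP lowers the barrier, counted from the separated molecules, by 1.9 kcal/mol. For the next single point, in electronic energy in the gas phase, the change from B3LYP-D3(BJ)/def2-SVP to M06-2X/6-31G(d)//B3LYP-D3(BJ)/def2-SVP moves the barrier, counted from the separated molecules, by 0.3 kcal/mol, which counts as about the same. For the last, in electronic energy in the gas phase, the change from B3LYP-D3(BJ)/def2-SVP to PBE0-D3(BJ)/def2-SVP//B3LYP-D3(BJ)/def2-SVP lowers the barrier, counted from the separated molecules, by 2.7 kcal/mol.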